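The forecaster thought of a four-membered ring closure as soon as it saw the two double bonds side by side. The drawn structures say this much: `C/[CH:9]=[CH:3]\O` has a carbon-carbon double bond between C9 and C3, with a methyl group on C9 and a hydroxyl group on C3, and `C[C:2](C)=[NH:5]` has a carbon-nitrogen double bond between C2 and N5, with two methyl groups on C2. In the product `C[C@@H:9]1[C@H:3](O)[NH:5][C:2]1(C)C` these four atoms make up a ring of four. C2-C9 forms and N5-C3 forms. C3-C9 drops to a single bond and C2-N5 drops to a single bond.

The forecaster reasoned that a closure of this kind should have no easy route in which both new bonds grow evenly. It expected the hydroxyl group on C3 to push electron density onto C9, and it expected C2 to be the end of the imine that accepts attack. The forecaster concluded that C2-C9 would be the more developed contact at the saddle point, close to the usual length of a partly made carbon-carbon bond. Positive character was expected to gather on C3 next to the oxygen, and negative character was expected on N5. The forecaster inferred that N5-C3 would still be the longer of the two contacts. On the energy, the forecaster argued that unsolvated charge separation should keep the saddle point high, while the pairing of enol and imine should soften it. With one bond ahead and the other trailing, the forecaster judged that the transition state would be central between the reactants and the ring.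

Now to the calculation, and to names: partner A is `C/[CH:9]=[CH:3]\O`, which bears C3 and C9, and partner B is `C[C:2](C)=[NH:5]`, which bears C2 and N5. The reacting atoms form a ring of four atoms at the saddle point. The carbon-carbon contact comes up at once, and the optimised structure has a C2-C9 distance of 2.14 Å at the transition state. The forecast of 2.05 Å for C2-C9 came out 0.09 Å too short, which counts as a hit. For scale, the finished ring shows a C2-C9 distance of 1.57 Å at the product end of the path. The nitrogen end of the ring is the next thing to look at, and there the saddle point has an N5-C3 distance of 2.08 Å at the transition state. On this second contact: the forecast of 2.35 Å for N5-C3 came out 0.27 Å too long. The guess that N5-C3 would be the longer of the two contacts does not hold, as it is slightly the shorter. In the closed ring the same pair of atoms stands at an N5-C3 distance of 1.46 Å at the product end of the path.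

How high does the saddle point sit? A word on conventions is needed here: what follows is electronic energy at ωB97M-V/def2-TZVP on geometries from B3LYP-D3(BJ)/def2-SVP in the gas phase wherever nothing else is named, with each barrier counted from the separated molecules. On the level used for the geometries themselves, the climb comes out as a barrier of 55.4 kcal/mol in electronic energy above the separated molecules at B3LYP-D3(BJ)/def2-SVP in the gas phase. That climb can be split between the two molecules: the 19.2 kcal/mol of electronic energy to distort partner A, the 13.3 kcal/mol of electronic energy to distort partner B and the electronic interaction energy of 22.9 kcal/mol between them add up to the barrier of 55.4 kcal/mol in electronic energy above the separated molecules at B3LYP-D3(BJ)/def2-SVP in the gas phase. The single-point energy then gives a barrier of 58.7 kcal/mol in electronic energy above the separated molecules at ωB97M-V/def2-TZVP//B3LYP-D3(BJ)/def2-SVP in the gas phase. As for the height, the blind forecast of 37.0 kcal/mol for the barrier in electronic energy above the separated molecules at ωB97M-V/def2-TZVP//B3LYP-D3(BJ)/def2-SVP in the gas phase came out 21.7 kcal/mol too low.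

What remains is how much of the bond making has been done at that point. For this, the bond orders are of Wiberg's kind, in the IAO basis and the charges are IAO charges, at B3LYP-D3(BJ)/def2-SVP. In the computed structure, C2-C9 stands at 36% of its change in bond order at the transition state, and N5-C3 stands at 33% of its change in bond order. The old double bonds show a C3-C9 bond order of 1.18 and a C2-N5 bond order of 1.33. Over the pair of new bonds, the two forming bonds have made 35% of their change in bond order on average. Regarding the place of the saddle point along the path, the blind forecast that the transition state would be central does not hold: the transition state is early.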